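How far along its path does the saddle point of this step lie, and how does that compare with other steps of its kind?

Let us begin at the reactant end of the path, where the two molecules are still unjoined and no bond has started to change. The reaction as drawn is `O=[C:3]=[CH:7]Br.C1CO[CH:8]=[CH:4]C1>>O=[C:3]1[C@@H:7](Br)[C@@H:4]2CCCO[C@H:8]12`.

The step drawn here, read from left to right, is a [2+2] cycloaddition of a ketene with an alkene to a cyclobutanone.

Take the ketene, `O=[C:3]=[CH:7]Br`, which is bromoketene. Its heavy atoms make a short chain: oxygen, C3, C7, bromine. C3 carries no hydrogen; it is double-bonded to the oxygen on one side and to C7 on the other. C7 bears the bromine atom and one hydrogen.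

The alkene, `[CH:4]1=[CH:8]OCCC1`, is a dihydropyran: a six-membered ring with one oxygen atom and one carbon-carbon double bond, C8-C4. C8 bears one hydrogen and is joined to the ring oxygen. C4 bears one hydrogen and is joined to a methylene group. Three methylene groups in a row link C4 round to the ring oxygen. The two ends of C8-C4 thus differ as drawn: C8 has an oxygen neighbour, and C4 has a carbon neighbour.

Now pair up the atoms. C7 joins C4, and C7-C4 is a new bond. C3 joins C8, and C3-C8 is a new bond. Two bonds form, and as drawn no bond breaks. C7-C3 drops to a single bond, and C8-C4 drops to a single bond. Every atom of both molecules stays in the product, `O=C1[C@@H](Br)[C@@H]2CCCO[C@H]12`.

Let us read that product atom by atom. C3, C7, C4 and C8 make a four-membered ring. C3 keeps its double bond to oxygen, so the new ring carries a ketone group. C7 keeps its bromine atom and its hydrogen, and it stands between C3 and C4. C4 keeps its hydrogen and its methylene neighbour. C8 keeps its hydrogen and its ring oxygen. C4 and C8 are shared with the original six-membered ring, so the two rings are fused. The drawing defines the configuration at three stereocentres: C7, C4 and C8. Each new bond joins a ketene carbon to a ring carbon: the carbonyl carbon C3 goes to the oxygen-bearing C8, and the bromine-bearing C7 goes to C4.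

How far a bond has come means the share that it has made of its change in Wiberg bond order between the path's two ends; energies are electronic, at B3LYP-D3(BJ)/def2-SVP, in the gas phase, counted from the complex of the two partners. 26.6 kcal/mol is the barrier, -21.6 kcal/mol the reaction energy. The saddle point in numbers: C7-C4 2.50 Å (bond order 0.30) and C3-C8 1.73 Å (bond order 0.62). 49%: so far, on the mean, the two forming bonds have come at the saddle point; over 53 steps of the class, computed alike, the median is 41%, and the middle eight tenths run from 26% to 49%: this step lies at the upper edge of that span. Of these steps the half with a reaction energy of -28.4 kcal/mol or under has its saddle points at a median of 30%, the other half at 47%: in this class the bonds have come less far at the saddle points of the more downhill steps; this step is of the less downhill half. From class to class: of the 87 classes computed alike, the third whose median reaction energies are the most downhill (-107.9 kcal/mol to -31.5 kcal/mol) has its classes' saddle points at a median of 27%, the middle third 39%, the third at the uphill end (-9.5 kcal/mol to +39.7 kcal/mol) 51%; this step's class, at -28.4 kcal/mol, is of the middle third; for related steps textbooks know this direction, the more downhill the earlier the saddle point, as the Hammond postulate. Of every 100 steps of this step's class 0 have the bond in C7-C4's place further along at the saddle point, 100 the one in C3-C8's place, and in 0 the two are level or no call can be made; in this step C3-C8 is the further along.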